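`[H]/[N:6]=[CH:7]\C.C[C:5](=O)[C:8](N)=O`

In the imine, N6 carries a hydrogen and C7 carries a hydrogen and a methyl group, and a double bond joins N6 to C7. In the keto amide, C5 is a ketone carbonyl carbon bearing a methyl group, C8 is an amide carbonyl carbon bearing an unsubstituted amino group, and a single bond joins C5 to C8. The reaction is drawn as `[H]/[N:6]=[CH:7]\C.C[C:5](=O)[C:8](N)=O>>C[C:5](=O)[NH:6][C@@H:7](C)[C:8](N)=O`. The steps classed with this one are steps that start from two molecules, taken from a public data set and computed anew; they share one pattern of bonds with it: a carbon-carbon bond forms, a carbon-nitrogen bond forms, a carbon-carbon bond breaks and a carbon-nitrogen double bond becomes a single bond. The class takes in which changing bonds share an atom and leaves out all else in a structure; in size the members go up to 10 non-hydrogen atoms. Four atoms take part in the bond changes: N6 and C7 from the imine, C5 and C8 from the keto amide. C8-C5 breaks, and its two carbons are taken up at the two ends of the imine double bond: C5-N6 forms at the nitrogen, C8-C7 forms at the carbon, and C7-N6 drops to a single bond. At the saddle point the reacting atoms C5, N6, C7 and C8 form a ring of four atoms. In the product `C[C:5](=O)[NH:6][C@@H:7](C)[C:8](N)=O`, N6 is an amide nitrogen bearing the acetyl group built on C5, and C7 bears the amide group built on C8 and is a stereocentre as drawn. Geometries from B3LYP-D3(BJ)/def2-SVP; on them electronic energies in the gas phase, barriers from the separated molecules. This step's barrier reads 46.9 kcal/mol at B3LYP-D3(BJ)/def2-SVP and 52.9 kcal/mol at ωB97M-V/def2-TZVP, a move by +6.0 kcal/mol. In its class, 44 steps computed alike, the same change comes to +5.5 kcal/mol in the median and to between +3.4 kcal/mol and +7.5 kcal/mol in eight of ten: this step lies inside that span. The barrier at ωB97M-V/def2-TZVP of a next step computed alike is estimated by its barrier at B3LYP-D3(BJ)/def2-SVP with the class's median added, give or take 2.1 kcal/mol: in the class itself that held for eight of ten or more of the steps. Taken as it is, this step's barrier at B3LYP-D3(BJ)/def2-SVP misses the one at ωB97M-V/def2-TZVP by 6.0 kcal/mol; adding the median gives 52.4 kcal/mol and leaves 0.5 kcal/mol: within the allowance. This step is one of the 44 steps counted.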